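The bonds to be made and broken can be read, by their atom labels, from the reaction as drawn: `Br[c:8]1o[cH:6][cH:5][cH:7]1.C[N:4]=[O:2]>>C[N:4]1[C@H:6]2O[C@:8](Br)([CH:7]=[CH:5]2)[O:2]1`. The step drawn here, read from left to right, is a hetero-Diels-Alder reaction of a diene with a heterodienophile.

Two bonds have to be made, C6-N4 and C8-O2. No bond breaks outright in this step, and four bonds change order. The molecule on the left is a furan: a five-membered ring of four carbons and one oxygen, with bromine on C8 and a hydrogen on each of C5, C6 and C7. Its diene runs C8, C7, C5, C6, and the ring oxygen links the two ends, C8 and C6. The partner is nitrosomethane, where N4 carries a methyl group and is doubly bonded to O2. These two atoms are the reacting pair of the heterodienophile. N4 joins C6, the diene end with the hydrogen, and O2 joins C8, the diene end with the bromine. Within the furan, C6-C5 drops to a single bond, C7-C8 drops to a single bond, and C5-C7 rises to a double bond. In the partner, N4-O2 drops to a single bond.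

New in the product is a six-membered ring with nitrogen and oxygen side by side, spanned by the old ring oxygen as a bridge between C6 and C8. C6 now bears hydrogen, N4 and the bridge oxygen. C8 now bears bromine, O2 and the bridge oxygen, which places two oxygens on one carbon.

Gas phase, electronic energies, barriers from the separated molecules; the geometries come from B3LYP-D3(BJ)/def2-SVP. The transition state computed for this step is the exo one. Between B3LYP/def2-SVP and B3LYP-D3(BJ)/def2-SVP this step's barrier moves by -5.9 kcal/mol: from 21.9 kcal/mol to 16.0 kcal/mol. Of its class 638 steps are computed alike: for them that move has a median of -7.2 kcal/mol, and eight of ten lie between -8.9 kcal/mol and -6.0 kcal/mol: this step lies over the upper end of that span. Add the class's median to a barrier at B3LYP/def2-SVP: in eight of ten or more of these steps the sum lay within 1.7 kcal/mol of the barrier at B3LYP-D3(BJ)/def2-SVP; on a next step of the class allow for as much. This step's own sum, 14.7 kcal/mol, misses its barrier at B3LYP-D3(BJ)/def2-SVP by 1.3 kcal/mol: within the allowance.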